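The question is how high the barrier of the step below lies, how long its two changing bonds are at the transition state, and where on the path that transition state stands.

The forecaster could see the structures, the bonds that change, the level and the medium; it could see no number of the calculation. The reaction as drawn is `Cc1ccc[n:7]c1.C1CC[CH:5]([Cl:9])C1>>Cc1ccc[n+:7]([CH:5]2CCCC2)c1.[Cl-:9]`. As drawn, from left to right, this step is a Menshutkin-type alkylation of an azine at nitrogen by an alkyl halide. Partner A is `Cc1ccc[n:7]c1`, which bears N7, and partner B is `[Cl:9][CH:5]1CCCC1`, which bears C5 and Cl9. Partner A is a six-membered ring with one nitrogen and a methyl group. That nitrogen is N7, and the methyl group stands meta to it. Partner B is a ring of five carbon atoms bearing one chlorine. The carbon that bears it is C5, which is also bonded to two ring carbons and one hydrogen. N7-C5 forms and C5-Cl9 breaks, so the nitrogen ends with a formal positive charge and Cl9 leaves as chloride.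

From these structures the forecaster reasoned that N7 would be a moderate nucleophile. It thought that the methyl group would donate only weakly from the meta position. The forecaster judged that attack at a secondary carbon would cost more than attack at a methyl or primary carbon. It reasoned that the five-membered ring would be flexible enough to let C5 flatten. The forecaster assumed that a neutral pair going to ions would lie uphill even in a polar continuum. Chloride was expected to be a fair leaving group and no better. The forecaster argued that C5-Cl9 would therefore have to stretch far before N7-C5 was well formed. The forecaster concluded that the transition state would be late. The forecaster inferred a single value for the barrier from these points, and it inferred a length for each changing bond.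

The calculation locates a saddle point with a single imaginary frequency of 312i cm-1 and an angle N7-C5-Cl9 of 155° at the transition state. The path has a single stage. The bond being made runs to an N7-C5 distance of 1.50 Å at the product end of the path, and the optimised structure has an N7-C5 distance of 2.42 Å at the transition state. The forecast of 2.05 Å for N7-C5 is 0.37 Å shorter than the calculated value. The bond being broken starts from a C5-Cl9 distance of 1.86 Å at the reactant end of the path, and the computed saddle point has a C5-Cl9 distance of 2.51 Å at the transition state. The forecast of 2.35 Å for C5-Cl9 is 0.16 Å shorter than the calculated value.

For the position of the saddle point on the path, by bond order is meant the Wiberg bond order in the IAO basis, by charge the IAO charge. The structure carries a bond order of 0.20 for N7-C5 at the transition state and a bond order of 0.37 for C5-Cl9. N7-C5 has covered 22% of the way to its product bond order, and C5-Cl9 has covered 59% of the way to its product bond order. On average the two forming and breaking bonds stand at 41% of their change in bond order, with a synchronicity of 0.53 at the transition state. The blind forecast that the transition state would be late does not hold: this is a central transition state. At the transition state, N7-C5 is less advanced than C5-Cl9, and along the path C5-Cl9 changes before N7-C5. The motion across the saddle point divides as well: N7-C5 makes up 45% of the stretching of the two forming and breaking bonds in the imaginary mode, and C5-Cl9 makes up 55% of the stretching of the two forming and breaking bonds in the imaginary mode.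

Charge on the reacting atoms comes next. N7 goes from -0.33 e on N7 at the reactant end of the path to -0.24 e on N7 at the transition state. C5 goes from -0.04 e on C5 at the reactant end of the path to 0.13 e on C5 at the transition state. Cl9 goes from -0.22 e on Cl9 at the reactant end of the path to -0.72 e on Cl9 at the transition state. Between the two molecules, partner A has given up 0.16 e of charge at the transition state, and partner B has taken up 0.16 e of charge at the transition state.

Energies remain, and their convention is this: barriers are counted from the separated molecules; unless something else is named they are given in free energy (low modes after Grimme, 1 M), in a conductor-like polarizable continuum model of acetonitrile, at B3LYP-D3(BJ)/ma-def2-SVP (with p functions on hydrogen); the geometries were optimised in that medium too. On the frontier orbitals of the separate partners, the gap from the HOMO of partner B to the LUMO of partner A, 7.0 eV, is smaller than the gap from the HOMO of partner A to the LUMO of partner B, 7.3 eV. Splitting the saddle point into its two partners gives the electronic account. The 0.1 kcal/mol of electronic energy to distort partner A, the 19.6 kcal/mol of electronic energy to distort partner B and the electronic interaction energy of -8.4 kcal/mol between them add up to the barrier of 11.3 kcal/mol in electronic energy above the separated molecules at B3LYP-D3(BJ)/ma-def2-SVP (with p functions on hydrogen) in a conductor-like polarizable continuum model of acetonitrile. For the whole step, the calculation gives a barrier in free energy (low modes after Grimme, 1 M) above the separated molecules at B3LYP-D3(BJ)/ma-def2-SVP (with p functions on hydrogen) in a conductor-like polarizable continuum model of acetonitrile that comes to 21.7 kcal/mol. The blind forecast of 31.0 kcal/mol for the barrier in free energy (low modes after Grimme, 1 M) above the separated molecules at B3LYP-D3(BJ)/ma-def2-SVP (with p functions on hydrogen) in a conductor-like polarizable continuum model of acetonitrile lies 9.3 kcal/mol over the calculated value. B3LYP-D3(BJ)/ma-def2-SVP puts this step's electronic barrier too low: on the same geometries ωB97M-V/def2-TZVP gives 19.6 kcal/mol.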